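`O[CH2:7][O:9][CH2:3][OH:6]`

Two methylene carbons, C7 and C3, share the ether oxygen O9, and each of them carries one hydroxyl group besides. On C3 that hydroxyl oxygen is O6; on C7 it is an oxygen with no label, a group that stays in place throughout. The reaction as drawn is `O[CH2:7][O:9][CH2:3][OH:6]>>[O:9]=[CH2:3].O[CH2:7][OH:6]`.

Which bonds must change? O6 has to leave C3 and attach to C7: C7-O6 forms and C3-O6 breaks. C7-O9 breaks as well, and C3-O9 rises to a double bond. C3 and O9 leave as formaldehyde, `[CH2:3]=[O:9]`, and C7 ends up carrying two hydroxyl groups in methanediol, `O[CH2:7][OH:6]`. The reacting atoms C7, O9, C3 and O6 form a ring of four atoms at the transition state.

What should such a step cost? The forecaster reasoned that a four-centre oxygen shift with no outside acid or base would be costly. It expected strong carbon-oxygen bonds to give way and poor ring angles to add to the price. The forecaster thought that the only help would come from two places. The lone pair of the hydroxyl group on C7 should ease the partial positive charge that would build there as O9 departed. O9 should also gain carbonyl character with C3 as it let go of C7.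

In what order should the bonds at O6 move? The forecaster reasoned that oxygen nucleophiles would attach before the bond they replace was fully gone. It expected the cation character at C7 to invite O6 early, with C3-O6 still largely intact. It concluded that C7-O6 would run ahead of C3-O6, and that the cleavage of C3-O6 would finish as the carbonyl at C3 matured.

Where should the saddle point sit, and how many stages should the path have? The forecaster judged that the bonds would be about equally made and broken at the saddle point, and that the transition state should sit near the middle of the path. It reasoned that one cyclic array would couple the bond changes, and that the path should run in a single stage.

Now the path itself, from the reactant end onward. Three distances are worth watching: C7-O6, C7-O9 and C3-O6. Unless something else is named, an energy here is an electronic energy at B3LYP-D3(BJ)/def2-SVP in the gas phase, and a barrier is counted from the minimum at the reactant end of the path. The bond orders are of Wiberg's kind, in the IAO basis and the charges are IAO charges.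

Where do these bonds stand at the first point of the stretch? At 1% of the stretch of the path in which the bonds change the electronic energy at B3LYP-D3(BJ)/def2-SVP in the gas phase is 21.4 kcal/mol above the minimum at the reactant end of the path, with C7-O6 at 2.58 Å (bond order 0.01), C7-O9 at 1.68 Å (0.81), C3-O6 at 1.41 Å (0.96).

Next comes the top of the path, where the ring of four atoms is the thing to look at. How far along the stretch does it lie? The transition state comes at 52% of the stretch of the path in which the bonds change. The blind forecast that the transition state would be central holds: judged by how far the bond changes have come, the transition state is central.

How high is it? The calculation arrives at a barrier in electronic energy above the minimum at the reactant end of the path at B3LYP-D3(BJ)/def2-SVP in the gas phase that comes to 74.2 kcal/mol. Beside it stands a barrier in electronic energy above the minimum at the reactant end of the path at ωB97M-V/def2-TZVP//B3LYP-D3(BJ)/def2-SVP in the gas phase that comes to 76.7 kcal/mol. For the height, the blind forecast of 40.0 kcal/mol for the barrier in electronic energy above the minimum at the reactant end of the path at B3LYP-D3(BJ)/def2-SVP in the gas phase was 34.2 kcal/mol too low.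

Do the bonds change together or one after the other? Along the path C7-O9 changes before C7-O6, and along the path C7-O9 changes before C3-O6. As for the two bonds at O6, the blind forecast that C7-O6 would change before C3-O6 along the path has the numbers leaning in its favour: the bond orders on the far side of the transition state put C7-O6 ahead, though the lead is not wide enough on every measure for a firm call.

How many stages does the path have? The forecast that the path would run in one stage holds: the path has a single stage.

What remains to look at is the far side of the transition state, at the two bonds to O6. At 75% of the stretch of the path in which the bonds change the electronic energy at B3LYP-D3(BJ)/def2-SVP in the gas phase is 51.0 kcal/mol above the minimum at the reactant end of the path, with C7-O6 at 1.72 Å (bond order 0.73), C7-O9 at 2.48 Å (0.03), C3-O6 at 1.78 Å (0.39). At 75% of that stretch the path is not yet at its end: the energy there lies 35.9 kcal/mol above the minimum at the product end of the path. The calculation gives a reaction energy of 15.1 kcal/mol in electronic energy between the minima at the two ends of the path at B3LYP-D3(BJ)/def2-SVP in the gas phase.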